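For `c1ccc(C[N+:1]([CH-:3][CH:4]=[CH2:9])=[CH2:8])cc1>>c1ccc(C[N:1]2[CH:3]=[CH:4][CH2:9][CH2:8]2)cc1`, the bond to be made is C8-C9, and no bond is lost outright. The step drawn here, read from left to right, is a 1,5-electrocyclisation of a C-vinyl azomethine ylide. The molecule on the left is an open chain with formal charges on two neighbouring atoms: N1 carries the positive charge and C3 the negative one. N1 bears a benzyl group, is joined to C3 by a single bond and is joined to C8 by a double bond. C3 bears one hydrogen and is singly bonded to C4. C4 also bears one hydrogen and is doubly bonded to C9, the methylene end of the vinyl group. C8 and C9 thus stand at the two ends of the chain, each with two hydrogens and no other substituent. The molecule on the right is neutral and has no formal charges. The new C8-C9 bond closes a five-membered ring of N1, C3, C4, C9 and C8. N1-C8 drops to a single bond. C4-C9 drops to a single bond as well. C3-C4 rises to a double bond, which places the one ring double bond directly on N1 and makes the product a cyclic enamine. The two levels differ in how the energy is computed, not in the structures: the geometries are those of B3LYP-D3(BJ)/def2-SVP; each reaction energy is taken between the reactant and the product, each at its lowest located minimum; electronic energies in the gas phase are used throughout. This step's reaction energy reads -37.2 kcal/mol at B3LYP-D3(BJ)/def2-SVP and -44.5 kcal/mol at ωB97M-V/def2-TZVP; that is a shift of -7.3 kcal/mol. Over 124 counted steps of this class, the same change of level shifts the reaction energy by -6.4 kcal/mol in the median, by -8.1 kcal/mol to -3.9 kcal/mol in eight of ten; this step is among those counted and lies inside that span. As to a further step of the class, the reaction energy at ωB97M-V/def2-TZVP is estimated as the one at B3LYP-D3(BJ)/def2-SVP less 6.4 kcal/mol, usually to within 2.5 kcal/mol (how far that span reaches from its median); the margin tells how well the one level can stand in for the other in this class, not how accurate either is. Applied to this step, the rule turns -37.2 kcal/mol into -43.6 kcal/mol (less 6.4 kcal/mol); the value computed at ωB97M-V/def2-TZVP is -44.5 kcal/mol; the difference, 0.9 kcal/mol, is inside the margin.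

How often such an estimate holds was counted on some computed cases of the class; for further cases it may hold less often.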